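`[CH:5]#[N+:7][NH-:6].CC(=O)c1ccc([C:9]#[CH:2])cc1>>CC(=O)c1ccc(-[c:9]2[cH:5][n:7][nH:6][cH:2]2)cc1`

`[CH:5]#[N+:7][NH-:6].c1coc([C:9]#[CH:2])n1>>c1coc(-[c:9]2[cH:5][n:7][nH:6][cH:2]2)n1`

As drawn, from left to right, either reaction is a 1,3-dipolar cycloaddition of a nitrile imine to an alkyne.

Only one thing differs between the two drawings: the group on the alkyne. In the 4-acetylphenyl member that group is a benzene ring with an acetyl group at the ring position opposite the alkyne; in the oxazol-2-yl member it is a five-membered oxazole ring, joined through its carbon between oxygen and nitrogen. Each alkyne is terminal: C9 is triple-bonded to C2, and C2 carries a hydrogen. The other molecule is the same in both members: a nitrile imine, the chain C5, N7, N6, with a hydrogen on each end, a positive formal charge on N7 and a negative one on N6. Two bonds form in both reactions, C5-C9 and N6-C2, and they close a ring of five atoms: C5, N7, N6, C2 and C9. No bond breaks: C5-N7 and C9-C2, triple as drawn in the reactants, stay on as ring bonds. The changed group stands on C9, an atom that gains a bond. The products are pyrazoles: N6 keeps its hydrogen, N7 bears none, and C5 and C2 each keep theirs.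

Both members' barriers are counted from the separated molecules; each structure is optimised at B3LYP-D3(BJ)/def2-SVP, and the harmonic frequencies are computed on it at the same level; at 1.0 kcal/mol or less a gap counts as too close to call; the numbers compared are barriers at B3LYP-D3(BJ)/def2-SVP in the gas phase; for the free energies every molecule counts as an ideal gas at 1 atm and 298.15 K; the free energy, unlike the electronic energy, counts that two separate molecules give up free motion to reach one saddle point. The 4-acetylphenyl member's barrier stands at 6.8 kcal/mol and the oxazol-2-yl member's at 2.4 kcal/mol in electronic energy; the gap is 4.4 kcal/mol, and the lower barrier is the oxazol-2-yl member's. The 4-acetylphenyl member comes to a barrier of 17.3 kcal/mol in free energy, the oxazol-2-yl member to one of 14.6 kcal/mol; the oxazol-2-yl member's is the lower by 2.7 kcal/mol. With the change of the kind of energy the 4-acetylphenyl member's barrier moves by +10.5 kcal/mol and the oxazol-2-yl member's by +12.2 kcal/mol; the oxazol-2-yl member's barrier less the 4-acetylphenyl member's makes a gap of -4.4 kcal/mol before the change and of -2.7 kcal/mol after, a move of 1.7 kcal/mol. Among 59 counted pairs that 82 reactions of the class form, the sizes of the moves have these medians: 12.1 kcal/mol for a barrier, 0.5 kcal/mol for a gap; for eight of ten gaps the move is 0.8 kcal/mol or less; where the gap is called in electronic energy, in 28 pairs, the order holds in free energy in 20, turns in none and is too close to call in 8; the count takes in this pair too. With a further pair of the class in view, the gap in free energy is estimated as the gap in electronic energy, plus or minus 0.8 kcal/mol in eight cases of ten; the barriers themselves move at least twice as far: 12.1 kcal/mol in the median against 0.5 kcal/mol; these numbers are on the change of the kind of energy alone, not on how true the harmonic treatment is. With 1.7 kcal/mol, the move of this pair's gap lies beyond the allowance of 0.8 kcal/mol; the pair's order holds: the oxazol-2-yl member has the lower barrier in electronic energy and in free energy.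

How often such an estimate holds was counted on some computed cases of the class; for further cases it may hold less often.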